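We read the groups off the drawing: `CC[N:4]=[N+:6]=[N-:5].c1coc(C[C:3]#[CH:1])n1>>CC[n:4]1[n:6][n:5][cH:1][c:3]1Cc1ncco1`. On the azide, N4 carries the ethyl group, N6 stands in the middle of the chain and N5 is the terminal nitrogen. On the alkyne, C1 is the end carbon and carries a hydrogen, while C3 carries the methylene group that links it to the five-membered ring with its oxygen and nitrogen. In the product N4 is joined to C3 and N5 to C1, so two new bonds form, N4-C3 and N5-C1, and a ring closes. The ethyl group and the methylene group end up on neighbouring ring atoms.

As drawn, from left to right, this step is a 1,3-dipolar cycloaddition of an azide to an alkyne.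

At the saddle point the reacting atoms form a ring of five atoms. That saddle point and the minima on both sides are optimised at B3LYP-D3(BJ)/def2-SVP, and every other level is a single point on those geometries. How high is the barrier, and how far does the number differ from level to level? The level here is B3LYP-D3(BJ)/def2-SVP in the gas phase and the kind of energy electronic energy, save where another is named; a barrier is measured from the separated molecules.

We begin with the optimised structures themselves, where the calculation gives a barrier of 10.2 kcal/mol at B3LYP-D3(BJ)/def2-SVP in the gas phase, in electronic energy, above the separated molecules. The first single point yields a barrier of 18.1 kcal/mol at B3LYP/def2-SVP//B3LYP-D3(BJ)/def2-SVP in the gas phase, in electronic energy, above the separated molecules. The second brings a barrier of 17.3 kcal/mol at B3LYP/6-31G(d)//B3LYP-D3(BJ)/def2-SVP in the gas phase, in electronic energy, above the separated molecules. On the board beside it we write a barrier of 9.4 kcal/mol at B3LYP-D3(BJ)/6-31G(d)//B3LYP-D3(BJ)/def2-SVP in the gas phase, in electronic energy, above the separated molecules. Then comes a barrier of 10.2 kcal/mol at PBE0-D3(BJ)/def2-SVP//B3LYP-D3(BJ)/def2-SVP in the gas phase, in electronic energy, above the separated molecules. The last entry is a barrier of 16.9 kcal/mol at M06-2X/6-311+G(d,p)//B3LYP-D3(BJ)/def2-SVP in the gas phase, in electronic energy, above the separated molecules.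

What about the two ends of the step? We start again from the optimised structures, with a reaction energy of -78.5 kcal/mol at B3LYP-D3(BJ)/def2-SVP in the gas phase, in electronic energy, between the separate, relaxed molecules of the two sides. The single points add a reaction energy of -70.5 kcal/mol at B3LYP/def2-SVP//B3LYP-D3(BJ)/def2-SVP in the gas phase, in electronic energy, between the separate, relaxed molecules of the two sides. Next we note a reaction energy of -71.7 kcal/mol at B3LYP/6-31G(d)//B3LYP-D3(BJ)/def2-SVP in the gas phase, in electronic energy, between the separate, relaxed molecules of the two sides. The column continues with a reaction energy of -79.7 kcal/mol at B3LYP-D3(BJ)/6-31G(d)//B3LYP-D3(BJ)/def2-SVP in the gas phase, in electronic energy, between the separate, relaxed molecules of the two sides. Then we have a reaction energy of -87.7 kcal/mol at PBE0-D3(BJ)/def2-SVP//B3LYP-D3(BJ)/def2-SVP in the gas phase, in electronic energy, between the separate, relaxed molecules of the two sides. It closes with a reaction energy of -77.8 kcal/mol at M06-2X/6-311+G(d,p)//B3LYP-D3(BJ)/def2-SVP in the gas phase, in electronic energy, between the separate, relaxed molecules of the two sides.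

Now we go back to the barriers and ask how large each shift is, taking the levels in the same order. For the first single point, set against B3LYP-D3(BJ)/def2-SVP, B3LYP/def2-SVP//B3LYP-D3(BJ)/def2-SVP raises the barrier, counted from the separated molecules, by 7.9 kcal/mol, both in electronic energy in the gas phase. For the second, set against B3LYP-D3(BJ)/def2-SVP, B3LYP/6-31G(d)//B3LYP-D3(BJ)/def2-SVP raises the barrier, counted from the separated molecules, by 7.1 kcal/mol, both in electronic energy in the gas phase. For the third, set against B3LYP-D3(BJ)/def2-SVP, B3LYP-D3(BJ)/6-31G(d)//B3LYP-D3(BJ)/def2-SVP moves the barrier, counted from the separated molecules, by 0.8 kcal/mol, which counts as about the same, both in electronic energy in the gas phase. For the fourth, set against B3LYP-D3(BJ)/def2-SVP, PBE0-D3(BJ)/def2-SVP//B3LYP-D3(BJ)/def2-SVP moves the barrier, counted from the separated molecules, by 0.0 kcal/mol, which counts as about the same, both in electronic energy in the gas phase. For the fifth, set against B3LYP-D3(BJ)/def2-SVP, M06-2X/6-311+G(d,p)//B3LYP-D3(BJ)/def2-SVP raises the barrier, counted from the separated molecules, by 6.7 kcal/mol, both in electronic energy in the gas phase.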